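How does `CC(C[CH2:6]C)[C:3](N)=[O:8]>>CC1C[CH:6](C)[C:3]1(N)[OH:8]` get from the left side to the right side, and what does that cost?

Let us begin with what the drawing shows. C3 is the carbonyl carbon of a primary amide: it carries O8, an amino group and a carbon bearing a methyl group. That carbon leads through one methylene to C6. C6 carries a methyl group, H6 and one more hydrogen. On the right side, the former H6 sits on O8, C6 is joined to C3, and C3 carries the amino group and a hydroxyl group. C3, C6, the methylene and the methyl-bearing carbon make a four-membered ring. Two bonds form, C6-C3 and O8-H6. One bond breaks, C6-H6. And C3-O8 drops to a single bond.

What might one guess from this alone? The forecaster pictured H6 in flight across a ring of four atoms. It reasoned that the overlap for a shift from carbon to oxygen would be poor. The forecaster expected a barrier above the usual range of pericyclic reactions. It also expected the reaction to cost energy, so the transition state should lie late and look like the ring product. The forecaster reasoned that C6-H6 would stretch first, since H6 would have to leave C6 before O8 had pivoted close enough. O8-H6 should then form only near the end. With no intermediate and no shoulder expected, the path should run in one stage.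

Now let us walk along the path. Energies are given in electronic energy at B3LYP-D3(BJ)/def2-SVP in the gas phase, unless something else is named, and a barrier is counted from the minimum at the reactant end of the path, and charges are IAO charges and bond orders are Wiberg bond orders in the IAO basis.

Watch C6, H6 and O8, and keep an eye on C3 as well. At 2% of the stretch of the path in which the bonds change the electronic energy at B3LYP-D3(BJ)/def2-SVP in the gas phase is 30.2 kcal/mol above the minimum at the reactant end of the path, with C6-C3 at 2.47 Å (bond order 0.01), O8-H6 at 1.67 Å (0.05), C6-H6 at 1.11 Å (0.85).

Where does the transition state lie? The transition state comes at 26% of the stretch of the path in which the bonds change. The blind forecast that the transition state would be late does not hold: judged by how far the bond changes have come at the transition state, 57% on average (under 40% early, over 60% late), the transition state is central; the per cent of the stretch says where it lies on the way, which is another measure.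

How high is that saddle point? The calculation gives a barrier in electronic energy above the minimum at the reactant end of the path at ωB97M-V/def2-TZVP//B3LYP-D3(BJ)/def2-SVP in the gas phase that comes to 88.9 kcal/mol. Beside it stands a barrier in electronic energy above the minimum at the reactant end of the path at B3LYP-D3(BJ)/def2-SVP in the gas phase that comes to 88.2 kcal/mol. The blind forecast of 75.0 kcal/mol for the barrier in electronic energy above the minimum at the reactant end of the path at B3LYP-D3(BJ)/def2-SVP in the gas phase came out 13.2 kcal/mol too low.

Do C6-H6 and O8-H6 change one after the other, or side by side? The blind forecast that C6-H6 would change before O8-H6 along the path does not hold: along the path C6-H6 and O8-H6 change together. C6-H6 is half changed at 19% of the stretch of the path in which the bonds change, and O8-H6 is half changed at 21% of that stretch.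

Then there is C6-C3, the bond that closes the ring. C6-C3 is half changed at 39% of that stretch. O8-H6 is further along than C6-C3 at the transition state.

On the course of the whole path, the blind forecast that the path would run in one stage holds: along the path the bonds change in one stage.

Look once more at C6, H6 and O8, and at the new bond to C3. At 99% of the stretch of the path in which the bonds change the electronic energy at B3LYP-D3(BJ)/def2-SVP in the gas phase is 59.1 kcal/mol above the minimum at the reactant end of the path, with C6-C3 at 1.90 Å (bond order 0.79), O8-H6 at 0.96 Å (0.86), C6-H6 at 2.49 Å (0.00). At 99% of that stretch the path is not yet at its end: the energy there lies 24.1 kcal/mol above the minimum at the product end of the path. The step carries a reaction energy of 35.0 kcal/mol in electronic energy between the minima at the two ends of the path at B3LYP-D3(BJ)/def2-SVP in the gas phase.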